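`CCC[C@H:2]([CH3:6])[N+:4](C)(C)[O-:1]`

Before any number is trusted, what has to happen in the bonds? H6-O1 forms, H6-C6 breaks and C2-N4 breaks, while C6-C2 rises to a double bond. The starting molecule is `CCC[C@H:2]([CH3:6])[N+:4](C)(C)[O-:1]`. In it the oxide oxygen O1 carries a formal negative charge and sits on the positively charged N4. N4 is bonded to C2, and C2 bears the methyl carbon C6 with H6 on it. The atoms O1, N4, C2, C6 and H6 are thus linked in a chain as drawn. When the changes are done, two neutral molecules are left: the alkene `C=CCCC` and the hydroxylamine `CN(C)O`.

How high is the saddle point that lies between them? That question cannot be put until one knows what kind of number is meant. The convention is this: what follows is electronic energy at B3LYP-D3(BJ)/def2-SVP in the gas phase wherever nothing else is named, with each barrier counted from the reactant at its lowest located minimum. The saddle point and the minima on both sides were optimised at B3LYP-D3(BJ)/def2-SVP, and the two further levels are single points on those structures.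

A sceptic then asks: does the barrier of this step keep its value when the level is exchanged? How many kilocalories lie between one level and another? Take the shifts one at a time. In the calculation, going from B3LYP-D3(BJ)/def2-SVP to B3LYP/6-31G(d)//B3LYP-D3(BJ)/def2-SVP, in electronic energy in the gas phase, raises the barrier, counted from the reactant at its lowest located minimum, by 2.9 kcal/mol. For the remaining level, going from B3LYP-D3(BJ)/def2-SVP to M06-2X/6-31G(d)//B3LYP-D3(BJ)/def2-SVP, in electronic energy in the gas phase, raises the barrier, counted from the reactant at its lowest located minimum, by 9.6 kcal/mol.

With the shifts known, which barriers stand behind them? Listed in the same order of levels, the barrier in electronic energy above the reactant at its lowest located minimum in the gas phase, always with the saddle point and the minima on both sides as optimised at B3LYP-D3(BJ)/def2-SVP, comes to 17.9 kcal/mol at B3LYP-D3(BJ)/def2-SVP, 20.8 kcal/mol at B3LYP/6-31G(d) and 27.5 kcal/mol at M06-2X/6-31G(d).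

What of the energy between the two sides of the step? At the geometry's own level the calculation finds a reaction energy of 6.8 kcal/mol in electronic energy between the separate, relaxed molecules of the two sides at B3LYP-D3(BJ)/def2-SVP in the gas phase. The second level yields a reaction energy of 3.0 kcal/mol in electronic energy between the separate, relaxed molecules of the two sides at B3LYP/6-31G(d)//B3LYP-D3(BJ)/def2-SVP in the gas phase. The third comes to a reaction energy of 12.0 kcal/mol in electronic energy between the separate, relaxed molecules of the two sides at M06-2X/6-31G(d)//B3LYP-D3(BJ)/def2-SVP in the gas phase.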